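The reaction as drawn is `CC[C:9](=O)[N:8](C)/[CH:3]=[N:6]/CC(C)C>>CC[C:9](=O)[N:6](CC(C)C)/[CH:3]=[N:8]/C`. As drawn, from left to right, this step is a 1,3-shift of an acyl group between the two nitrogens of an amidine. In the reactant `CC[C:9](=O)[N:8](C)/[CH:3]=[N:6]/CC(C)C`, N8 carries three carbon groups: a methyl group, the amidine carbon C3 and the propanoyl group, which is attached through its carbonyl carbon C9. Besides N8, C9 bears an ethyl group and a doubly bonded oxygen. C3 bears one hydrogen and is joined to N8 by a single bond and to N6 by a double bond. N6 carries an isobutyl group as its only other substituent. No atom of the reactant has a formal charge. The atoms C9, N8, C3 and N6 make up an open chain in which N6 stands three bonds away from C9. In the step, C9-N6 forms and C9-N8 breaks. N8-C3 rises to a double bond, and C3-N6 drops to a single bond. In the product `CC[C:9](=O)[N:6](/[CH:3]=[N:8]/C)CC(C)C`, N6 bears the propanoyl group, the isobutyl group and a single bond to C3, while N8 bears the methyl group and a double bond to C3. The two barriers told here count from the reactant at its lowest located minimum; in this class one molecule passes through the saddle point; all at B3LYP-D3(BJ)/def2-SVP, geometries and harmonic frequencies too, as an ideal gas at 298.15 K and 1 atm. To the electronic barrier are added the changes in zero-point energy and thermal enthalpy and the entropy term, which is minus the temperature times the change in entropy. For this step the calculation gives 39.7 kcal/mol in electronic energy and 38.4 kcal/mol in free energy: its correction is -1.3 kcal/mol. 86 steps of the class are counted: their median correction is -1.4 kcal/mol, and four of five run from -2.3 kcal/mol to -0.7 kcal/mol; this step's correction lies inside that range. A margin of 0.9 kcal/mol around the electronic barrier less 1.4 kcal/mol took in at least four in five of these steps: keep it for a further step. Checked on this step itself: 38.3 kcal/mol from the rule, 38.4 kcal/mol from the calculation, a distance of 0.1 kcal/mol, inside the margin.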